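The pentafluorophenyl member: `CC[S+:1]([CH2:4][CH3:5])[CH-:6]c1c(F)c(F)c(F)c(F)c1F>>[CH2:5]=[CH2:4].CC[S:1][CH2:6]c1c(F)c(F)c(F)c(F)c1F`. The phenyl member: `CC[S+:1]([CH2:4][CH3:5])[CH-:6]c1ccccc1>>[CH2:5]=[CH2:4].CC[S:1][CH2:6]c1ccccc1`.

The two reactions shown share their class: either one, taken from left to right as drawn, is an alpha',beta elimination of a free sulfonium ylide over five centres, the ylide carbon taking the beta hydrogen, giving an alkene and a sulfide.

One swap separates the two: C6 carries a pentafluorophenyl ring in the pentafluorophenyl member and a phenyl ring in the phenyl member. Everything else in the drawings is identical, so the bond story needs telling just once.

Left-hand side, both members: a single molecule, the sulfonium ylide. S1 has the positive formal charge and is bonded to C4 and C6. C6 has the negative formal charge. H5 sits on C5, and C5 is joined to C4 by a single bond.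

Right-hand side, both members: two molecules, ethene and a sulfide. Ethene is C4 and C5. The sulfide holds S1 and C6, both without formal charge.

Bonds on the right that the left lacks: H5-C6 forms, and C5-C4 rises to a double bond. Gone from the left: H5-C5 breaks, and C4-S1 breaks.

Where the changed group sits: the ring is bonded directly to C6, an atom whose bonds change, on both sides of each reaction. On the right it ends up in the sulfide, and the ethene has no ring. The five fluorines of the pentafluorophenyl member stand on ring carbons, away from the reacting atoms; the phenyl member has hydrogens in those places.

What is compared throughout is the electronic reaction energy in the gas phase; the four numbers rest on the structures optimised at B3LYP-D3(BJ)/def2-SVP; a reaction energy is, for both members, the difference between the separate, relaxed molecules of the two sides, left-hand side subtracted from right-hand side; a difference of 1.0 kcal/mol or less is too close to call; above that, the lower reaction energy is the more negative or less positive one.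

At M06-2X/def2-TZVP the reaction energy of the pentafluorophenyl member is -17.6 kcal/mol and that of the phenyl member -20.4 kcal/mol; the difference comes to 2.8 kcal/mol, and the lower value belongs to the phenyl member.

For the reaction energy at ωB97M-V/def2-TZVP the calculation returns -18.3 kcal/mol for the pentafluorophenyl member and -20.8 kcal/mol for the phenyl member; the two differ by 2.5 kcal/mol, with the phenyl member the lower.

The difference, the phenyl member's reaction energy less the pentafluorophenyl member's, is what a formal exchange would cost or give: the phenyl member's reaction forwards together with the pentafluorophenyl member's backwards.

The pentafluorophenyl member's reaction energy shifts by -0.7 kcal/mol between M06-2X/def2-TZVP and ωB97M-V/def2-TZVP; the phenyl member's shifts by -0.4 kcal/mol; the difference reads -2.8 kcal/mol at M06-2X/def2-TZVP and -2.5 kcal/mol at ωB97M-V/def2-TZVP and so changes by 0.3 kcal/mol.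

The count for this class covers 45 pairs built from 38 reactions: a reaction energy shifts by 0.9 kcal/mol in the median, a difference by 0.4 kcal/mol (sizes only); eight in ten differences change by 0.9 kcal/mol at most; of 30 pairs with a lower member at M06-2X/def2-TZVP, that member is still the lower at ωB97M-V/def2-TZVP in 27, the other one in none, and the call is too close in 3; this pair is one of the pairs counted for the class.

If a further pair from the class is to be judged, the difference at M06-2X/def2-TZVP is kept as the estimate at ωB97M-V/def2-TZVP, with 0.9 kcal/mol either way covering eight cases out of ten; the lower member stays the lower in 27 of 30 pairs that can be ranked; one reaction energy alone shifts by 0.9 kcal/mol in the median, at least double the 0.4 kcal/mol of a difference; agreement between the two settings is counted; the accuracy of either level is a separate matter.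

Carried over unchanged, this pair's difference would be off by 0.3 kcal/mol, within the 0.9 kcal/mol allowed; and the phenyl member keeps the lower reaction energy from M06-2X/def2-TZVP to ωB97M-V/def2-TZVP.

How often such an estimate holds was counted on some computed cases of the class; for further cases it may hold less often.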